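Student: In this loss of carbon monoxide, which atom of the keto group or of the amide group next to it becomes more positive by the largest amount on the way to the transition state?

Tutor: Here is the reaction as drawn: `N[C:6](=O)[C:5](=[O:9])[CH2:7][C:8](O)=[O:3]>>[O+:9]#[C-:5].N[C:6](=O)[O:3][C:8](O)=[CH2:7]`. The chain carries a primary amide, a ketone, a methylene group and a carboxylic acid. The ketone leaves as carbon monoxide, and the amide carbon is taken over by the acid's carbonyl oxygen: C6-O3 forms, C6-C5 breaks, C7-C5 breaks.

About the far end of the path, where carbon monoxide has left the chain, where the path ends, the product molecules lie side by side in one complex.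

Reactant end of the path, transition state, product end: in that order, the labelled atoms' IAO charges, at B3LYP-D3(BJ)/def2-SVP, in e: O9 -0.37, -0.22, -0.18; C5 0.36, 0.25, 0.16; C6 0.38, 0.52, 0.59; O3 -0.43, -0.38, -0.32; C8 0.54, 0.48, 0.40; C7 -0.36, -0.45, -0.46.

For the ketone and the amide beside it, on the way to the transition state O9 and C6 have become more positive by 0.15 e and 0.14 e: the two largest such shifts among the labelled atoms. O9 is the ketone oxygen, bonded to C5 in the chain and in the carbon monoxide molecule, and C6 is the amide carbonyl carbon, which sits between its amino group and the ketone.

By the transition state the larger part of the shift in charge on the labelled atoms has taken place.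

Once more in the order reactant end of the path, transition state, product end, the bonds that change have these Wiberg orders (IAO basis, at B3LYP-D3(BJ)/def2-SVP): C6-O3 0.00, 0.57, 0.97; C6-C5 0.89, 0.47, 0.00; C7-C5 0.97, 0.35, 0.01; C5-O9 1.90, 2.26, 2.51; C8-O3 1.80, 1.28, 1.00; C7-C8 0.95, 1.38, 1.77.

Among the three bonds around the departing ketone carbon and the amide carbon, among the bonds that form or break the one furthest along at the transition state is C7-C5, which breaks, at 64% of its change in bond order; the one least far along is C6-C5, which breaks, at 48%. C7-C5 joins the methylene group to the ketone carbon, and C6-C5 joins the amide carbon to that same ketone carbon.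

A synchronicity of 1 would mean that the bonds that form or break (C6-O3, C6-C5 and C7-C5) have all gone through the same share of their change in bond order at the transition state; it is 0.92, and the bonds that only change their order are not counted in it.

Added up over the changing bonds that end at one atom, the Wiberg orders at the reactant end of the path, at the transition state and at the product end come to: C6 (C6-O3 and C6-C5): 0.89, 1.04, 0.97, at the transition state neither lowest nor highest by as much as 0.10.

For the step that frees carbon monoxide from the chain, the calculation gives a barrier of 67.6 kcal/mol in electronic energy above the minimum at the reactant end of the path at ωB97M-V/def2-TZVP//B3LYP-D3(BJ)/def2-SVP in the gas phase.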